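The forecaster had the drawn structures, the list of bonds that change, the method and the medium. It had no geometry of the saddle point and no energy. The reactant is `[H]/N=C/C(=N\[H])NCO`, with labels `[H]/N=[CH:9]/[C:6](=N\[H])[NH:7]CO`. The products are `N=[C:6]=[N:7]CO` and `[CH2:9]=N`. Reading the drawings side by side, H7 sits on N7 in the reactant and on C9 in the product. That means N7-H7 breaks and C9-H7 forms. C6-C9 breaks as well, which leaves two molecules where there was one. The atoms N7, C6, C9 and H7 make up a ring of four at the transition state.

The forecaster reasoned that a hydrogen shift within a ring of four atoms should be an awkward arrangement. It thought that the hydrogen would have to bridge two atoms kept apart by a carbon-carbon bond that is itself stretching. It reasoned that the lone pair on N7 would have to turn into a pi bond toward C6. The forecaster argued that the hydroxymethyl group on N7 would be a spectator. In the forecaster's view the second imine nitrogen on C6 would help to spread charge in the growing cumulene, and it thought that this would keep the barrier from being higher. The forecaster concluded that the awkward ring and the carbon-carbon cleavage should both add to the barrier. For the hydrogen it expected a position between N7 and C9, with both contacts stretched beyond ordinary bonds. The forecaster judged that the transition state would be central.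

Now to the geometry of the saddle point. The calculation gives C9-H7 at 1.33 Å and N7-H7 at 1.41 Å and C6-C9 at 1.84 Å at the transition state. A word on terms is needed next: by bond order is meant the Wiberg bond order in the IAO basis, by charge the IAO charge, at B3LYP-D3(BJ)/def2-SVP on the data set's geometries. Around the ring of four the calculation gives a C9-H7 bond order of 0.42 at the transition state, an N7-H7 bond order of 0.33 and a C6-C9 bond order of 0.50. For the fourth side of the ring it gives an N7-C6 bond order of 1.51. On how far each has come: C9-H7 stands at 44% of its change in bond order, and N7-H7 stands at 63% of its change in bond order. For the carbon-carbon bond, C6-C9 stands at 50% of its change in bond order. Over the set, on average the three forming and breaking bonds stand at 52% of their change in bond order. The calculation also gives a synchronicity of 0.90 at the transition state. The hydrogen in the ring appears as H7 with a charge of 0.28 e at the transition state, between N7 with a charge of -0.38 e and C9 with a charge of -0.15 e.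

What a chemist wants next is the height of the climb. On convention: energies are given in electronic energy at B3LYP-D3/TZVP in the gas phase, unless something else is named, and a barrier is counted from the reactant as the data set optimised it on its own. The RGD1 data set reports no path followed from this saddle point at a DFT level; it assigned the saddle point to this reaction with a trained classifier; the energies, at B3LYP-D3/TZVP, are the set's own, and the bond orders and charges are ours, at B3LYP-D3(BJ)/def2-SVP on the set's geometries. The calculation gives a barrier in electronic energy at B3LYP-D3/TZVP in the gas phase (above the reactant as the data set optimised it on its own) that comes to 88.8 kcal/mol. Between the two sides it gives a reaction energy of 22.3 kcal/mol in electronic energy at B3LYP-D3/TZVP in the gas phase (between the molecules of the two sides, each as the data set optimised it on its own). For the way back it gives a reverse barrier of 66.5 kcal/mol in electronic energy at B3LYP-D3/TZVP in the gas phase (above the separate products, each as the data set optimised it on its own).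

The verdicts come item by item. On the new bond to hydrogen: the blind forecast of 1.42 Å for C9-H7 at the transition state was 0.09 Å too long, which counts as a hit. On the old bond to hydrogen: the forecast of 1.32 Å for N7-H7 was 0.09 Å too short, which counts as a hit. On the look of the saddle point: the blind forecast that the transition state would be central holds: the saddle point is central. On the barrier: the blind forecast of 56.0 kcal/mol for the barrier in electronic energy at B3LYP-D3/TZVP in the gas phase (above the reactant as the data set optimised it on its own) was 32.8 kcal/mol too low.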